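A: Begin with what the forecaster could see. It had the two drawn structures, `N[c:3]1[nH][n:5][cH:9][c:2]1O` and `NC12NN1C=C2O`, the list of bonds that change, the level and the medium. It saw no energy, no length and no bond order from the calculation.

B: What do the drawings alone say?

A: The reactant is one five-membered ring with two adjacent nitrogens. C3 bears the amino group and C2 bears the hydroxyl group. C3 and N5 are not bonded at the start. In the product C3-N5 forms, so the single ring becomes two fused rings, one of three atoms and one of four. No atom leaves and no hydrogen moves.

B: How did the forecaster reason from there?

A: The forecaster reasoned that the reactant would give up its ring delocalization entirely. It reasoned that the fused small rings of the product would be costly as well. The forecaster judged that the amino and hydroxyl groups would not lower that cost. It therefore expected a strongly endothermic step, and it expected the transition state to look like the product. The new bond should then be compressed close to its final length. For the barrier the forecaster thought that the cost of the lost delocalization and the cost of the small rings would combine.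

B: Now the calculation. What shape does the path have?

A: The path runs in one stage. At the saddle point the reacting atoms make a ring of three atoms, and the calculation gives C3-N5 at 1.89 Å at the transition state. The finished bond appears as C3-N5 at 1.47 Å at the product end of the path.

B: How far has the bond changed there?

A: A convention comes in here: the charges are IAO charges and the bond orders are of Wiberg's kind, in the IAO basis, at B3LYP-D3(BJ)/def2-SVP. The calculation gives C3-N5 with a bond order of 0.40 at the transition state, and C3-N5 stands at 33% of its change in bond order. Around the ring it gives C3-C2 with a bond order of 0.93, C2-C9 with a bond order of 1.68 and C9-N5 with a bond order of 1.12.

B: And the charges on the two atoms that meet?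

A: The calculation starts with 0.12 e on C3 at the reactant end of the path and -0.25 e on N5. At the saddle point it gives 0.35 e on C3 at the transition state and -0.42 e on N5.

B: How high is the climb?

A: For the energies, energies are given in electronic energy at M06-2X/def2-TZVP//B3LYP-D3(BJ)/def2-SVP in the gas phase, unless something else is named, and a barrier is counted from the minimum at the reactant end of the path. The calculation gives a 91.8 kcal/mol barrier in electronic energy above the minimum at the reactant end of the path at M06-2X/def2-TZVP//B3LYP-D3(BJ)/def2-SVP in the gas phase. For the whole step it gives a reaction energy of 72.6 kcal/mol in electronic energy between the minima at the two ends of the path at M06-2X/def2-TZVP//B3LYP-D3(BJ)/def2-SVP in the gas phase.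

B: Then the verdicts, item by item.

A: On the length of the new bond: the blind forecast of 1.78 Å for C3-N5 at the transition state came out 0.11 Å too short, which counts as a hit. On the position of the saddle point: the blind forecast that the transition state would be late does not hold: the transition state is early. On the height: the blind forecast of 75.0 kcal/mol for the barrier in electronic energy above the minimum at the reactant end of the path at M06-2X/def2-TZVP//B3LYP-D3(BJ)/def2-SVP in the gas phase came out 16.8 kcal/mol too low.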